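`COC(OC)[C:6](/[CH:3]=[N:8]/C)=[CH:5]/[O:7][C:9](C)=O`

Which bonds change in this step, and what does each reacting atom carry on either side of it?

Begin with the left-hand structure, which has an acetyl group on O7 and a methyl group on N8: `COC(OC)[C:6](/[CH:3]=[N:8]/C)=[CH:5]/[O:7][C:9](C)=O>>COC(OC)/[C:6](=[CH:3]/[N:8](C)[C:9](C)=O)[CH:5]=[O:7]`. The step drawn here, read from left to right, is a 1,5-shift of an acyl group from oxygen to nitrogen.

In the reactant, C9 is the carbonyl carbon of the acetyl group. It carries a methyl group and a doubly bonded oxygen, and its single bond to O7 makes the left-hand end of the molecule an enol ester. O7 is bonded to C5, a carbon with one hydrogen, and C5 is joined by a double bond to C6. C6 has two other neighbours: C3 and the central carbon of a dimethoxymethyl group, which bears one hydrogen and two methoxy groups. C3 has one hydrogen and is joined by a double bond to N8, the nitrogen of an imine. O7 and N8 stand at the two ends of a chain of five atoms: O7, C5, C6, C3, N8. No atom carries a formal charge on either side of the reaction.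

Now the bonds. N8-C9 forms and O7-C9 breaks. Along the chain, N8-C3 drops to a single bond, C3-C6 rises to a double bond, C6-C5 drops to a single bond, and C5-O7 rises to a double bond. The dimethoxymethyl group stays on C6.

In the product, N8 is an amide nitrogen bearing the acetyl group, its methyl group and C3. C5 is an aldehyde carbon with O7 as its carbonyl oxygen.

Geometries from B3LYP-D3(BJ)/def2-SVP; on them electronic energies in the gas phase, barriers from the reactant at its lowest located minimum. Between B3LYP-D3(BJ)/def2-SVP and B3LYP-D3(BJ)/def2-TZVP this step's barrier moves by +2.5 kcal/mol: from 9.6 kcal/mol to 12.1 kcal/mol. Eight of ten of the 96 steps of its class computed alike show a move between +0.8 kcal/mol and +2.5 kcal/mol, with a median of +1.9 kcal/mol: this step lies at the upper edge of that span. For a next step of this class computed alike: add the class's median to the barrier at B3LYP-D3(BJ)/def2-SVP and allow for 1.1 kcal/mol: in eight of ten or more of these steps the sum lay that near the barrier at B3LYP-D3(BJ)/def2-TZVP. For this step the sum is 11.5 kcal/mol and the barrier at B3LYP-D3(BJ)/def2-TZVP 12.1 kcal/mol: 0.6 kcal/mol apart, within the allowance; with nothing added the two barriers lie 2.5 kcal/mol apart; this step is itself among the 96 steps counted.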